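`CCC(=O)[C:3]1=[C:8](c2ccccc2)[O:4][C:7](=[O:10])[C:9]1=[O:1]>>CCC(=O)[C:3]([C:8](c1ccccc1)=[O:4])=[C:9]=[O:1].[C-:7]#[O+:10]`

`c1ccc([C:8]2=[C:3](C3OCCO3)[C:9](=[O:1])[C:7](=[O:10])[O:4]2)cc1>>[O+:10]#[C-:7].c1ccc([C:8](=[O:4])[C:3](C2OCCO2)=[C:9]=[O:1])cc1`

Each of the two reactions drawn here, read from left to right, is a loss of carbon monoxide from a furan-2,3-dione to an alpha-oxoketene.

The two structures differ in one group: the propanoyl member carries a propanoyl group on C3, joined through its carbonyl carbon, and the 1,3-dioxolan-2-yl member carries a 1,3-dioxolan-2-yl group there, joined through the ring carbon that lies between its two oxygen atoms. Everything else in the two reactants is the same. Each is built on a five-membered ring of C3, C8, O4, C7 and C9. C8 bears a phenyl group and is joined to C3 by a double bond. C9 is a carbonyl carbon bearing O1, and C7 is a carbonyl carbon bearing O10, placed between C9 and the ring oxygen O4. In both members two bonds break, O4-C7 and C7-C9, and the ring opens as C7 departs with O10. C7-O10 rises to a triple bond. O4-C8 rises to a double bond, C3-C8 drops to a single bond, and C3-C9 rises to a double bond. The varied group sits on C3, an atom that neither gains nor loses a bonded neighbour in the drawing; C3 stands next to C9, which loses C7-C9, and next to C8. The products are carbon monoxide and an open-chain ketene, in which C3 is double-bonded to C9, which keeps O1, and single-bonded to the benzoyl carbon C8, and still bears the varied group.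

The geometries come from B3LYP-D3(BJ)/def2-SVP for both levels; a barrier means, for both members, the height above the reactant at its lowest located minimum; two barriers that lie 1.0 kcal/mol or less apart count as too close to call; the barriers are given in electronic energy, in the gas phase. The propanoyl member comes to a barrier of 30.6 kcal/mol at M06-2X/def2-TZVP, the 1,3-dioxolan-2-yl member to one of 32.5 kcal/mol; the gap is 1.9 kcal/mol, and the lower barrier is the propanoyl member's. The propanoyl member's barrier stands at 29.6 kcal/mol and the 1,3-dioxolan-2-yl member's at 31.1 kcal/mol at ωB97M-V/def2-TZVP: the two lie 1.5 kcal/mol apart, and the propanoyl member has the lower barrier. Going from M06-2X/def2-TZVP to ωB97M-V/def2-TZVP, the barrier of the propanoyl member moves by -1.0 kcal/mol, that of the 1,3-dioxolan-2-yl member by -1.4 kcal/mol; the 1,3-dioxolan-2-yl member's barrier less the propanoyl member's makes a gap of +1.9 kcal/mol before the change and of +1.5 kcal/mol after, a move of 0.4 kcal/mol. For the 345 pairs counted in this class, which 238 reactions make up, the sizes of the moves have these medians: 1.2 kcal/mol for a barrier, 0.2 kcal/mol for a gap; for eight of ten gaps the move is 0.6 kcal/mol or less; among the 196 pairs with a called gap at M06-2X/def2-TZVP the order is the same at ωB97M-V/def2-TZVP for 186, the other way round for none and too close to call for 10; this pair is one of those counted. When a further pair of the class is taken up, what the gap is at M06-2X/def2-TZVP serves as the estimate at ωB97M-V/def2-TZVP, and eight of ten stay within 0.6 kcal/mol of that; the barriers themselves move at least twice as far: 1.2 kcal/mol in the median against 0.2 kcal/mol; how true either level is lies outside these numbers. For this pair the gap's move is 0.4 kcal/mol: within the 0.6 kcal/mol that covers eight cases of ten; the order of the two holds, with the propanoyl member the lower at M06-2X/def2-TZVP as at ωB97M-V/def2-TZVP.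

How often such an estimate holds was counted on some computed cases of the class; for further cases it may hold less often.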